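`C=[C:5](C)[C:8](=O)[N:1](N)[CH:9]=O`

A: Start with the reactant as drawn. N1 carries three groups: an amino group, the formyl carbon C9 and the carbonyl carbon C8. C8 is bonded to C5, an alkene carbon that bears a methyl group and a methylene end.

B: The reacting atoms are then joined in a chain through nitrogen, with C5 at one end and C9 at the other. What does the step make of them?

A: The step as drawn is `C=[C:5](C)[C:8](=O)[N:1](N)[CH:9]=O>>C=[C:5](C)[CH:9]=O.N[N:1]=[C:8]=O`.

B: So the formyl group goes from N1 to C5, and C8 parts from C5?

A: Yes. C5-C9 forms, while C8-C5 and N1-C9 break. C9 keeps its oxygen and its hydrogen, and C8 keeps its oxygen.

B: And N1?

A: It keeps its amino group, and N1-C8 rises to a double bond. At the saddle point the reacting atoms C5, C8, N1 and C9 form a ring of four atoms. That saddle point and the minima on both sides were optimised at B3LYP-D3(BJ)/def2-SVP; every other level is a single point on those geometries.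

B: How high is the barrier for this ring, and how far does the number differ from level to level?

A: What follows is electronic energy at B3LYP-D3(BJ)/def2-SVP in the gas phase wherever nothing else is named, with each barrier counted from the minimum at the reactant end of the path. For this ring the calculation finds a barrier in electronic energy above the minimum at the reactant end of the path at B3LYP-D3(BJ)/def2-SVP in the gas phase that comes to 76.4 kcal/mol.

B: And the single points?

A: One of them yields a barrier in electronic energy above the minimum at the reactant end of the path at B3LYP/def2-SVP//B3LYP-D3(BJ)/def2-SVP in the gas phase that comes to 76.4 kcal/mol. The other brings a barrier in electronic energy above the minimum at the reactant end of the path at ωB97M-V/def2-TZVP//B3LYP-D3(BJ)/def2-SVP in the gas phase that comes to 78.8 kcal/mol.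

B: What separates the two ends of the path?

A: On the optimised structures themselves there is a reaction energy in electronic energy between the minima at the two ends of the path at B3LYP-D3(BJ)/def2-SVP in the gas phase that comes to 24.7 kcal/mol. The first single point carries a reaction energy in electronic energy between the minima at the two ends of the path at B3LYP/def2-SVP//B3LYP-D3(BJ)/def2-SVP in the gas phase that comes to 24.2 kcal/mol. The second comes with a reaction energy in electronic energy between the minima at the two ends of the path at ωB97M-V/def2-TZVP//B3LYP-D3(BJ)/def2-SVP in the gas phase that comes to 26.4 kcal/mol.

B: Back to the barrier, then. What are the shifts, one level at a time?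

A: Taking the single points in turn, set against B3LYP-D3(BJ)/def2-SVP, B3LYP/def2-SVP//B3LYP-D3(BJ)/def2-SVP moves the barrier, counted from the minimum at the reactant end of the path, by 0.1 kcal/mol, which counts as about the same, both in electronic energy in the gas phase. Next, set against B3LYP-D3(BJ)/def2-SVP, ωB97M-V/def2-TZVP//B3LYP-D3(BJ)/def2-SVP raises the barrier, counted from the minimum at the reactant end of the path, by 2.4 kcal/mol, both in electronic energy in the gas phase.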